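`C1CC1C1CC[C:9](=[O+:3][O-:8])CC1`

The bonds to make and break, by atom label, lie among C9, O3 and O8: `C1CC1C1CC[C:9](=[O+:3][O-:8])CC1>>C1CC1C1CC[C:9]2(CC1)[O:8][O:3]2`. As drawn, from left to right, this step is a closure of a carbonyl oxide to a dioxirane. Each side is one molecule, built from the same atoms. The molecule on the left is a six-membered carbon ring with C9 as one of its members, and a cyclopropyl group stands on the ring carbon opposite C9. Outside the ring, C9 carries a chain of two oxygens. O3 is joined to C9 by a double bond and bears the formal positive charge. O8, the end of the chain, is bonded to O3 alone and bears the formal negative charge. C9 bears no hydrogen, and neither oxygen does. On the right, C9-O8 is the new bond, and it closes a three-membered ring of C9, O3 and O8. C9-O3 drops to a single bond, which is all that is given up on the way across: no pair of atoms bonded on the left comes apart on the right. The molecule on the right carries no formal charges, and each oxygen has two single bonds. C9 now belongs to two rings, the six-membered carbon ring and the three-membered ring, and these meet at that one atom as a spiro centre. Each reaction energy is the difference between the reactant and the product, each at its lowest located minimum: what the product side has, less what the reactant side has; geometries, harmonic frequencies and energies are all computed at B3LYP-D3(BJ)/def2-SVP in the gas phase; in this class one molecule becomes another; each species counts as an ideal gas at 1 atm, 298.15 K; what is called the entropy term is minus the temperature times the change of entropy: plus where entropy is lost, minus where it is gained. A correction of +1.5 kcal/mol leads from this step's reaction energy of -21.0 kcal/mol in electronic energy to -19.5 kcal/mol in free energy. The entropy term, taken alone, is +1.0 kcal/mol: the number of molecules does not change, so translation stays and most of rotation too; zero-point energy and thermal enthalpy account for the other +0.5 kcal/mol of the correction. Across all classes, over 17,607 computed steps in which one molecule becomes another (none larger than 26 non-hydrogen atoms), the correction has a median of +0.1 kcal/mol, and four in five lie between -1.6 kcal/mol and +3.1 kcal/mol; for a step whose class is not counted, that gives the rule by the count of molecules: the electronic reaction energy as it stands, margin 3.0 kcal/mol. The 32 steps counted for this class have their median correction at +1.1 kcal/mol, and four in five of the corrections lie between +0.3 kcal/mol and +1.6 kcal/mol; this step lies inside that range. The class's rule gives a further step's reaction energy in free energy as its electronic reaction energy plus 1.1 kcal/mol, and its margin is 0.8 kcal/mol, the greatest distance from the median inside that range; at least four in five of the counted steps lie within it; what the margin covers is the correction's spread, not the error of a reaction energy; 0.8 kcal/mol on a median correction of 1.1 kcal/mol: more than half: what the class adds for a further step is the direction of the correction more than a number. Worked on this step, the rule by the count of molecules keeps -21.0 kcal/mol; the calculation has -19.5 kcal/mol; the two lie 1.5 kcal/mol apart, inside the count's margin of 3.0 kcal/mol. The class's rule on this step: -21.0 kcal/mol plus 1.1 kcal/mol gives -19.9 kcal/mol, which lies 0.4 kcal/mol from the computed -19.5 kcal/mol, inside the class's margin of 0.8 kcal/mol; here the class's rule comes nearer.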